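`C[S@@:1](=[O:8])[CH2:5][CH2:4]C(=O)C(F)(F)F`

On the sulfur S1 of `C[S@@:1](=[O:8])[CH2:5][CH2:4]C(=O)C(F)(F)F` sit a methyl group, the oxygen O8 and the methylene carbon C5. Next along the chain is C4, a second methylene carbon, and one of its two hydrogens is called H4 here. C4 is bonded directly to a ketone carbonyl, and the other side of that carbonyl carries a trifluoromethyl group. A two-carbon bridge therefore joins the sulfoxide to the ketone, with C5 on the sulfur side and C4 on the ketone side. The sulfur is drawn with a defined configuration. The step as drawn is `C[S@@:1](=[O:8])[CH2:5][CH2:4]C(=O)C(F)(F)F>>C[S:1][OH:8].O=C(C(F)(F)F)[CH:4]=[CH2:5]`. The step drawn here, read from left to right, is a sulfoxide syn elimination.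

One molecule goes in and two come out. The oxygen O8 takes H4 from C4 within the same molecule: H4-O8 forms and H4-C4 breaks. C5-S1 breaks as well, and this parts the sulfur from the carbon chain. C4-C5 rises to a double bond, and S1-O8 drops to a single bond. No bond to the ketone carbon changes, and the trifluoromethyl group stays where it was. The methyl group stays on S1, and S1 stays joined to O8. The sulfur fragment leaves as `C[S:1][OH:8]`, a sulfenic acid, in which O8 now bears the former H4. The carbon fragment leaves as `[CH2:5]=[CH:4]C(=O)C(F)(F)F`, a ketone with a new carbon-carbon double bond next to its carbonyl. In it, C4 bears one hydrogen and the carbonyl carbon, and C5 is a terminal methylene end.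

Electronic energies in the gas phase, barriers from the reactant at its lowest located minimum; both levels on geometries from B3LYP-D3(BJ)/def2-SVP. This step's barrier is 13.3 kcal/mol at B3LYP-D3(BJ)/def2-SVP and 20.1 kcal/mol at ωB97M-V/def2-TZVP: it moves by +6.8 kcal/mol. Among the 62 steps of its class computed alike the median move is +12.1 kcal/mol; between +10.2 kcal/mol and +13.9 kcal/mol lie eight of ten: this step lies under the lower end of that span. The barrier at B3LYP-D3(BJ)/def2-SVP with the class's median added came within 1.9 kcal/mol of the barrier at ωB97M-V/def2-TZVP in eight of ten or more of these steps: allow for as much on a next step of the class. On this step itself 13.3 kcal/mol with the median added gives 25.4 kcal/mol, 5.3 kcal/mol from the 20.1 kcal/mol at ωB97M-V/def2-TZVP: outside that allowance; with nothing added the two barriers lie 6.8 kcal/mol apart; this step is one of the 62 steps counted.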